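A: Begin with what the forecaster could see. It had the two drawn structures, the list of bonds that change, the method and the medium. It had no energy, no distance and no bond order from the calculation.

B: Then let us read the structures ourselves. What is the reactant?

A: The reactant is `CC1=C(N)OC(C)C1=O`, with labels `C[C:1]1=[C:9](N)O[CH:5](C)[C:6]1=[O:4]`. It is a five-membered ring that holds one oxygen atom. C1 carries a methyl group and is drawn with a double bond to C9. C9 carries the amino group and is bonded to the ring oxygen. That oxygen is bonded to C5, which has its own methyl group. C5 is bonded to C6, the carbonyl carbon, and C6 carries O4.

B: And the product?

A: The product is `C[C:1](=[C:6]=[O:4])[C:9]1(N)O[CH:5]1C`. C5-C9 forms and C5-C6 breaks. C5, C9 and the ring oxygen then make a three-membered ring. C6 stays attached to C1 and O4 alone, as the middle atom of a ketene.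

B: So C5 moves from one neighbour of C1 to the other. What happens to the bonds at C1?

A: As drawn, C6-C1 rises to a double bond. C9-C1 drops to a single bond.

B: How did the forecaster argue from there?

A: The forecaster pictured a shift of a saturated carbon through a bridged arrangement. It reasoned that the reactant gives up a conjugated amino-enone in a comfortable ring. The product should be the costlier side, in the forecaster's view, with a small ring and a ketene in it. The forecaster thought that the amino group would help only weakly once C9 turns tetrahedral.

B: And the position of the saddle point?

A: The forecaster inferred that a climb toward such a product should put the transition state late. It expected the new bond to be rather short there and the old one well stretched.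

B: What about the height?

A: The forecaster argued that the bridged carbon would be poorly stabilised while the small ring is being made. It therefore expected a high barrier.

B: Now the calculation. Geometry comes before energy. How many stages does the path have?

A: On that point, along the path the bonds change in one stage. The saddle point has a single imaginary frequency of 510i cm-1.

B: Where does the new bond stand?

A: The optimised saddle point shows a C5-C9 distance of 1.82 Å at the transition state, against a C5-C9 distance of 1.49 Å at the product end of the path. The blind forecast of 1.95 Å for C5-C9 at the transition state came out 0.13 Å too long, which counts as a hit.

B: And the bond that is given up?

A: It starts from a C5-C6 distance of 1.54 Å at the reactant end of the path, and the saddle point has a C5-C6 distance of 2.25 Å at the transition state. For this second distance, the forecast of 2.15 Å for C5-C6 came out 0.10 Å too short, which counts as a hit.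

B: Distances are one measure. What do the bond orders say?

A: A convention is needed here: charges are IAO charges and bond orders are Wiberg bond orders in the IAO basis, at B3LYP-D3(BJ)/def2-SVP. In the calculation, C5-C9 has covered 48% of the way to its product bond order at the transition state, and C5-C6 has covered 72% of the way to its product bond order.

B: And the bonds at C1 and at the carbonyl group?

A: The computed structure has C6-C1 with a bond order of 1.53 and C9-C1 with a bond order of 1.05. Beside them stands C6-O4 with a bond order of 1.90.

B: Does the migrating carbon change its charge?

A: C5 goes from a charge of 0.05 e on C5 at the reactant end of the path to a charge of -0.06 e on C5 at the transition state.

B: Then where on the path does the saddle point lie?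

A: By bond order, on average the two forming and breaking bonds stand at 60% of their change in bond order. As to its position, the blind forecast that the transition state would be late does not hold: the transition state is central.

B: That leaves the energies. Which convention applies?

A: Throughout, energies are given in electronic energy at M06-2X/def2-TZVP//B3LYP-D3(BJ)/def2-SVP in the gas phase, unless something else is named, and a barrier is counted from the minimum at the reactant end of the path. The two ends of the path are separated by a reaction energy of 44.6 kcal/mol in electronic energy between the minima at the two ends of the path at M06-2X/def2-TZVP//B3LYP-D3(BJ)/def2-SVP in the gas phase.

B: How high is the climb, and does it depend on the functional?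

A: One functional yields a barrier in electronic energy above the minimum at the reactant end of the path at B3LYP-D3(BJ)/def2-SVP in the gas phase that comes to 78.5 kcal/mol. Another yields a barrier in electronic energy above the minimum at the reactant end of the path at ωB97M-V/def2-TZVP//B3LYP-D3(BJ)/def2-SVP in the gas phase that comes to 78.3 kcal/mol. The third yields a barrier in electronic energy above the minimum at the reactant end of the path at M06-2X/def2-TZVP//B3LYP-D3(BJ)/def2-SVP in the gas phase that comes to 77.4 kcal/mol.

B: And the forecast figure?

A: The blind forecast of 55.0 kcal/mol for the barrier in electronic energy above the minimum at the reactant end of the path at M06-2X/def2-TZVP//B3LYP-D3(BJ)/def2-SVP in the gas phase came out 22.4 kcal/mol too low.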